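The bonds that have to be made and broken carry their atom labels in the reaction as drawn: `CC(C)[n:3]1[n:4][c:7](-c2ccccc2)[o:1][c:5]1=O>>CC(C)[N-:3][N+:4]#[C:7]c1ccccc1.O=[C:5]=[O:1]`. The step drawn here, read from left to right, is a loss of carbon dioxide from a 1,3,4-oxadiazol-2(3H)-one to a nitrile imine.

The reactant is one neutral molecule built on a five-membered ring. Round that ring, starting from the nitrogen that bears the alkyl group, the atoms are N3, N4, C7, O1 and C5. N3 carries an isopropyl group, bonded through the central carbon of that group. C7 stands between N4 and O1 and carries a phenyl ring. C5 stands between O1 and N3 and carries a carbonyl oxygen outside the ring; this oxygen has no label in the reaction, and its bond to C5 is present on both sides of the arrow. Drawn with localised bonds, the ring has a double bond between C7 and N4 and single bonds everywhere else.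

Two ring bonds break, C7-O1 and N3-C5. These two breaks divide the ring into a fragment of two atoms, C5 and O1, and a fragment of three atoms, N3, N4 and C7. No bond joins two atoms that were unbonded in the reactant. C5-O1 rises to a double bond, and C5 then bears two doubly bonded oxygens: this is the carbon dioxide. C7-N4 rises to a triple bond in the open chain that remains, where N4 bears a formal positive charge and N3, now with two bonded neighbours, a formal negative charge. The phenyl ring stays on C7 and the isopropyl group on N3. The arrow has one molecule on its left and two on its right.

B3LYP-D3(BJ)/def2-SVP for energies, geometries and harmonic frequencies alike, an ideal gas at 298.15 K and 1 atm; in this class one molecule passes through the saddle point, and barriers count from the reactant at its lowest located minimum. A Gibbs free energy of activation adds to the electronic barrier the changes in zero-point energy, thermal enthalpy and, times minus the temperature, entropy. In electronic energy 54.3 kcal/mol, in free energy 49.9 kcal/mol: this reaction's correction comes to -4.4 kcal/mol. One molecule keeps its translation and nearly all its rotation: the entropy term alone comes to -2.0 kcal/mol. In the 83 reactions counted for this class the median correction is -5.0 kcal/mol, four in five from -5.7 kcal/mol to -4.2 kcal/mol; here it lies inside that range. Taking 5.0 kcal/mol off the electronic barrier of each of these reactions gave the one in free energy to within 0.8 kcal/mol in at least four cases in five: the margin to keep. Here: 49.3 kcal/mol with the median correction, 49.9 kcal/mol by the calculation: 0.6 kcal/mol apart, inside the margin.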